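The question is which bonds change in the step `F/[CH:3]=[CH:4]/[CH:7]=[CH2:1].COC(=O)[C:6](Cl)=[CH2:8]>>COC(=O)[C@:6]1(Cl)[C@H:3](F)[CH:4]=[CH:7][CH2:1][CH2:8]1`, and what barrier two kinds of calculation give for it.

In `[CH2:1]=[CH:7]/[CH:4]=[CH:3]/F` a fluorine atom sits on C3, one terminus of the chain C3, C4, C7, C1, and C3 also bears one hydrogen; the other terminus, C1, is a methylene end. The chain carries the double bonds C4-C3 and C1-C7, joined by the single bond C7-C4. In `[CH2:8]=[C:6](Cl)C(=O)OC` the double bond runs between C6 and C8: C6 bears a chlorine atom and the methyl ester group, while C8 is a methylene end. As drawn, from left to right, this step is a Diels-Alder reaction.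

Two bonds form between the molecules. C1-C8 joins the two methylene ends, and C3-C6 joins the carbon that bears fluorine to the carbon that bears chlorine and the ester group. In the same step C1-C7 drops to a single bond, C4-C3 drops to a single bond, C8-C6 drops to a single bond, and C7-C4 rises to a double bond. At the saddle point the reacting atoms form a ring of six atoms, and the transition state is endo, with the ester carbonyl group s-cis to the C8-C6 double bond.

The product `COC(=O)[C@@:6]1(Cl)[CH2:8][CH2:1][CH:7]=[CH:4][C@H:3]1F` holds a new six-membered carbon ring, whose one double bond lies between C4 and C7. C6 now bears chlorine, the ester group, C3 and C8, and C3 bears fluorine, hydrogen, C4 and C6.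

Gas phase, electronic energies, barriers from the separated molecules; the geometries come from B3LYP-D3(BJ)/def2-SVP. This step's barrier is 8.0 kcal/mol at B3LYP-D3(BJ)/def2-SVP and 13.2 kcal/mol at B3LYP-D3(BJ)/def2-TZVP: it moves by +5.2 kcal/mol. In its class, 3,831 steps computed alike, the same change comes to +4.1 kcal/mol in the median and to between +3.3 kcal/mol and +5.1 kcal/mol in eight of ten: this step lies over the upper end of that span. The barrier at B3LYP-D3(BJ)/def2-SVP with the class's median added came within 1.0 kcal/mol of the barrier at B3LYP-D3(BJ)/def2-TZVP in eight of ten or more of these steps: allow for as much on a next step of the class. On this step itself 8.0 kcal/mol with the median added gives 12.1 kcal/mol, 1.1 kcal/mol from the 13.2 kcal/mol at B3LYP-D3(BJ)/def2-TZVP: outside that allowance.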